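In `O=[N+]([O-])c1cccc([C:2]#[N+:8][O-:3])c1` the carbon C2 carries a nitro-substituted phenyl ring and is joined through N8 to the terminal oxygen O3; as drawn, N8 bears a positive and O3 a negative formal charge. In `CC/[CH:1]=[CH:4]/C=O` the alkene carbon C1 bears an ethyl group and its neighbour C4 bears the aldehyde group. The product `CC[C@H:1]1[C:2](c2cccc([N+](=O)[O-])c2)=[N:8][O:3][C@@H:4]1C=O` contains C1, C2, N8, O3 and C4 in one ring. Two new bonds are needed for that: C2-C1 forms and O3-C4 forms. In the drawn structures C2-N8 changes from triple to double, and C1-C4 drops to a single bond. At the saddle point the reacting atoms form a ring of five atoms, and the aldehyde carbonyl group is s-cis to the reacting C1-C4 double bond. The saddle point and the minima on both sides were optimised at B3LYP-D3(BJ)/def2-SVP in the gas phase; each further level enters as a single point on those structures.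

How high is the barrier of this step, and how does the number depend on the level that is named with it? A convention is needed before any energy: what follows is electronic energy at B3LYP-D3(BJ)/def2-SVP in the gas phase wherever nothing else is named, with each barrier counted from the separated molecules. The shifts are taken up ahead of the barriers themselves, beginning with the level that keeps the basis set of the geometry. In the calculation, going from B3LYP-D3(BJ)/def2-SVP to PBE0-D3(BJ)/def2-SVP//B3LYP-D3(BJ)/def2-SVP, in electronic energy in the gas phase, moves the barrier, counted from the separated molecules, by 0.5 kcal/mol, which counts as about the same. For the remaining level, going from B3LYP-D3(BJ)/def2-SVP to ωB97M-V/def2-TZVP//B3LYP-D3(BJ)/def2-SVP, in electronic energy in the gas phase, raises the barrier, counted from the separated molecules, by 5.4 kcal/mol.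

The barriers themselves come in the same order of levels: with the saddle point and the minima on both sides kept as optimised at B3LYP-D3(BJ)/def2-SVP, the barrier in electronic energy above the separated molecules in the gas phase comes to 7.3 kcal/mol at B3LYP-D3(BJ)/def2-SVP, 7.8 kcal/mol at PBE0-D3(BJ)/def2-SVP and 12.7 kcal/mol at ωB97M-V/def2-TZVP.

What does the step give back once the ring is closed? The geometry's own level yields a reaction energy in electronic energy between the separate, relaxed molecules of the two sides at B3LYP-D3(BJ)/def2-SVP in the gas phase that comes to -39.5 kcal/mol. The next single point has a reaction energy in electronic energy between the separate, relaxed molecules of the two sides at PBE0-D3(BJ)/def2-SVP//B3LYP-D3(BJ)/def2-SVP in the gas phase that comes to -46.1 kcal/mol. The third level returns a reaction energy in electronic energy between the separate, relaxed molecules of the two sides at ωB97M-V/def2-TZVP//B3LYP-D3(BJ)/def2-SVP in the gas phase that comes to -47.3 kcal/mol.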